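Student: When someone quotes "the barrier" for a step like this one, which number do they mean?

Tutor: Let's begin with the drawing, `COC(=O)[C:4]#[N+:9][S-:8].FC(F)(F)Oc1ccc([C:5]#[N:2])cc1>>COC(=O)[c:4]1[n:9][s:8][c:5](-c2ccc(OC(F)(F)F)cc2)[n:2]1`. In the first molecule, C4 carries the ester group and is triply bonded to N9. N9 bears a formal positive charge, and S8, the end atom, bears a formal negative charge. In the second molecule, C5 and N2 make up the cyano group. C5 sits on a benzene ring, with the trifluoromethoxy group at the opposite ring position. To join the two molecules, C4-N2 and S8-C5 must form. The product holds a five-membered ring, with the ester group and the substituted benzene ring attached to it.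

As drawn, from left to right, this step is a 1,3-dipolar cycloaddition of a nitrile sulfide to a cyano group.

So, how high is the saddle point on the way there, and what becomes of that height as we change the kind of energy we count? We need a convention to begin with: the setting, unless another is named: electronic energy, ωB97M-V/def2-TZVP//B3LYP-D3(BJ)/def2-SVP, the gas phase, with a barrier measured from the separated molecules.

Counted that way, the step has a barrier that comes to 8.4 kcal/mol above the separated molecules, in electronic energy at ωB97M-V/def2-TZVP//B3LYP-D3(BJ)/def2-SVP in the gas phase. Now bring in the vibrations at their lowest level. The same saddle point then has a barrier that comes to 8.8 kcal/mol above the separated molecules, in electronic energy with zero-point energy at ωB97M-V/def2-TZVP//B3LYP-D3(BJ)/def2-SVP in the gas phase.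

The enthalpy of activation is the heat content of the saddle point minus that of the separated molecules, at a given temperature and constant pressure. For this step the calculation arrives at a barrier that comes to 8.7 kcal/mol above the separated molecules, in enthalpy at ωB97M-V/def2-TZVP//B3LYP-D3(BJ)/def2-SVP in the gas phase. At B3LYP-D3(BJ)/def2-SVP in the gas phase, enthalpy in place of electronic energy moves the barrier, counted from the separated molecules, by 0.3 kcal/mol: the two values count as about the same.

What about free energy? Here the step has a barrier that comes to 21.6 kcal/mol above the separated molecules, in free energy (harmonic, 1 atm) at ωB97M-V/def2-TZVP//B3LYP-D3(BJ)/def2-SVP in the gas phase. At B3LYP-D3(BJ)/def2-SVP in the gas phase, free energy (harmonic, 1 atm) in place of electronic energy raises the barrier, counted from the separated molecules, by 13.2 kcal/mol.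

Two choices remain inside the free energy. The treatment of the low modes is the first, and with it the saddle point stands at a barrier that comes to 23.0 kcal/mol above the separated molecules, in free energy (low modes after Grimme, 1 atm) at ωB97M-V/def2-TZVP//B3LYP-D3(BJ)/def2-SVP in the gas phase. The standard state is the second. Changing it gives a barrier that comes to 19.7 kcal/mol above the separated molecules, in free energy (harmonic, 1 M) at ωB97M-V/def2-TZVP//B3LYP-D3(BJ)/def2-SVP in the gas phase, and with the low modes treated as well, the step shows a barrier that comes to 21.1 kcal/mol above the separated molecules, in free energy (low modes after Grimme, 1 M) at ωB97M-V/def2-TZVP//B3LYP-D3(BJ)/def2-SVP in the gas phase.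

Each of these numbers belongs to one and the same saddle point, so a quoted barrier needs its kind of energy, its zero and its standard state beside it.

And where does the step lead?

The step has a reaction energy that comes to -46.0 kcal/mol between the minima at the two ends of the path, in electronic energy at B3LYP-D3(BJ)/def2-SVP in the gas phase.

The calculation also gives a reaction energy that comes to -53.9 kcal/mol between the minima at the two ends of the path, in electronic energy at ωB97M-V/def2-TZVP//B3LYP-D3(BJ)/def2-SVP in the gas phase.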